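`N#C[C@@H:5]1[C:7](=O)[CH:2]=[C:8]1c1ccoc1`

Notes to self on this one, starting with what sits where. C5 carries a cyano group and one hydrogen, and it is a stereocentre as drawn. C8 carries a furan ring, attached through a ring carbon that is one atom removed from the ring oxygen. C7 is a carbonyl carbon. C2 carries one hydrogen and is joined to C8 by a double bond.

The whole molecule is `N#C[C@@H]1C(=O)C=C1c1ccoc1`: a ring of four carbons that holds one ketone and one carbon-carbon double bond. With labels it reads `N#C[C@@H:5]1[C:7](=O)[CH:2]=[C:8]1c1ccoc1`. Going round the ring, C5 is joined to C7, C7 to C2, C2 to C8, and C8 back to C5. So the carbon with the cyano group has the carbonyl carbon on one side and the carbon with the furan ring on the other.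

The reaction as drawn is `N#C[C@@H:5]1[C:7](=O)[CH:2]=[C:8]1c1ccoc1>>N#C/[CH:5]=[C:8](\c1ccoc1)[CH:2]=[C:7]=O`. C7-C5 breaks and the ring opens. In the same step, C7-C2 rises to a double bond, C8-C5 rises to a double bond, and C2-C8 drops to a single bond. The cyano group and the furan ring are untouched by these changes.

The product, `N#C/[CH:5]=[C:8](/[CH:2]=[C:7]=O)c1ccoc1`, is an open chain of four carbons, C5, C8, C2 and C7, with the oxygen on its end. The cyano group stays on C5, which keeps its hydrogen and is now the far end of the chain, and C5 is a stereocentre no longer. The furan ring stays on C8, now an inner chain carbon. C2 keeps its hydrogen. C7 ends up with two double bonds, one to C2 and one to the oxygen. As drawn, the cyano group and the furan ring stand on the same side of the double bond between C5 and C8.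

For this reaction's class there is a card, counted over 45 reactions that we computed ourselves; as drawn, each is an electrocyclic ring opening of a cyclobutenone to a vinylketene, and each has a path that joins its two ends; all of them are computed here along the path that forms the new stereogenic double bond in the (Z) form, start from a cyclobutenone with a group at position 4, and have an aryl or hetaryl group as their varied group. At ωB97M-V/def2-TZVP//B3LYP-D3(BJ)/def2-SVP in the gas phase, all energies are electronic; a barrier counts from the minimum at the reactant end of the path. The card's barriers have a median of 26.0 kcal/mol; eight of ten lie between 21.7 kcal/mol and 32.7 kcal/mol. As an estimate for a member left out, the median of the others has a mean absolute error of 3.2 kcal/mol; for 42% of the members it lies within two kcal/mol. The card's estimate for this reaction, made without it, comes to 26.0 kcal/mol. The calculation gives a barrier of 21.1 kcal/mol. This barrier lies under the lower end of the span in which eight of ten of the card's barriers lie. At 4.9 kcal/mol too high, the estimate's miss is larger than the card's mean error of 3.2 kcal/mol. At the saddle point, C7-C5 measures 2.09 Å to 2.17 Å in eight of ten of the card's reactions, 2.13 Å by the card's estimate and 2.14 Å in the calculation. Judged by how far the bond changes have come, the transition state is central.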